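`COc1ccc([C:9]2=[CH:1][C@H:7](C)[N:4]=[N:2][CH2:8]2)cc1`

Two bonds have to break here, C7-N4 and C8-N2, and you can find both in the reaction as drawn: `COc1ccc([C:9]2=[CH:1][C@H:7](C)[N:4]=[N:2][CH2:8]2)cc1>>COc1ccc([C:9](/[CH:1]=[CH:7]/C)=[CH2:8])cc1.[N:4]#[N:2]`. The step drawn here, read from left to right, is a retro-Diels-Alder loss of dinitrogen from a 3,6-dihydropyridazine to a diene.

What do you have on the left? The reactant is one molecule built on a six-membered ring with two adjacent nitrogen atoms in it. Go round that ring and read the bonds: C9 is double-bonded to C1, C1 is singly bonded to C7, C7 is singly bonded to N4, N4 is double-bonded to N2, N2 is singly bonded to C8, and C8 is singly bonded to C9. What sits on those atoms? C9 carries a benzene ring with a methoxy group para to the point of attachment. C1 bears one hydrogen. C7 bears one hydrogen and a methyl group, and it is a stereocentre as drawn. C8 is a methylene carbon with two hydrogens.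

And on the right? You have two separate molecules. One is dinitrogen, made of N2 and N4. The other is an open-chain diene in which C9 stands between C8 and C1, with C8 as a methylene end. Which pairs of atoms are newly bonded? None. Between atoms that were already bonded, C7-C1 rises to a double bond, C9-C8 rises to a double bond, and C1-C9 drops to a single bond. N2-N4 rises to a triple bond. The double bond between C1 and C7 is drawn trans, with C9 and the methyl carbon on opposite sides.

A reaction energy is the difference between the separate, relaxed molecules of the two sides; the comparison is of electronic energies in the gas phase; one set of geometries, optimised at B3LYP-D3(BJ)/def2-SVP, serves both levels. This step's reaction energy reads -34.0 kcal/mol at B3LYP/def2-SVP and -30.1 kcal/mol at B3LYP-D3(BJ)/def2-SVP: the reaction energy shifts by +3.9 kcal/mol. Within the class, over 345 counted steps, the median shift is +3.9 kcal/mol, with eight of ten between +3.3 kcal/mol and +5.6 kcal/mol; this step is among those counted and lies inside that span. For a further step in this class, the estimate of the reaction energy at B3LYP-D3(BJ)/def2-SVP is the value at B3LYP/def2-SVP plus 3.9 kcal/mol, allowing 1.7 kcal/mol, that span's farthest reach from its median; what the margin covers is the shift's spread among the counted steps, not the error of either level. On this step -34.0 kcal/mol plus 3.9 kcal/mol gives -30.1 kcal/mol, which is the value computed at B3LYP-D3(BJ)/def2-SVP to the tenth. This step's reaction energy is better taken from ωB97M-V/def2-TZVP, which on the same geometries gives -35.1 kcal/mol.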